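A: Start with the groups next to the metal in this step: `[Pd+:5](<-[P:6](C)(C)C)([c:4]1cc2c(c(O)c(c([nH]2)=O)C#N)n1-c1ccc(cc1)-c1ccc(cc1)C)<-[OH:2][B-:1](O)(O)[c:3]1ccc(cc1)F>>[Pd:5]([c:3]1ccc(F)cc1)(<-[OH:2][B:1](O)O)([c:4]1cc2c(c(O)c(c([nH]2)=O)C#N)n1-c1ccc(-c2ccc(C)cc2)cc1)<-[P:6](C)(C)C`.

B: Pd5 carries trimethylphosphine through P6. C4, a ring carbon of a fused bicyclic heterocycle, sits on Pd5 as well, and O2 of the borate donates to Pd5. That heterocycle carries a nitrile, a hydroxyl group, a ring carbonyl and, on the ring nitrogen beside C4, a biphenyl group ending in a para methyl.

A: Now read boron for me.

B: B1 holds O2, two other hydroxyl groups and C3, the ipso carbon of a para-fluorophenyl ring. Palladium bears the positive charge and boron the negative one. The drawing leaves it out, but C3 bridges B1 and Pd5 from the start. Both geometries and energies were computed with the neural network potential OrbMol v2.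

A: What does the fluoroaryl group do?

B: C3 leaves B1 for Pd5. What happens here is an aryl transfer from boron to palladium (a transmetalation).

A: The forecaster, shown only the drawing, read the start as a neutral contact pair of a cationic metal and a borate, with O2 already bridging and C3 already leaning onto Pd5 opposite P6, and judged that little reorganisation was needed. The electron-rich aryl on the borate looked like a good nucleophile toward the electrophilic metal, and the para fluorine seemed unlikely to slow it. The forecaster took the main cost to be placing this aryl opposite the strongly donating phosphine, and settled on a modest barrier. The end, a neutral diaryl palladium complex weakly holding boric acid through O2, looked clearly downhill, with charge separation gone and boron back in its planar form. For the saddle point the forecaster pictured a fairly early geometry, with boron still substantially attached and the contact between Pd5 and C3 not far above its final length, as the ipso carbon already spanned both centres.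

B: This is one step of the cycle, from a complex taken as already formed. Around Pd5, C3 faces P6 and O2 faces C4 at the transition state. Values are gas-phase electronic energy, measured from the starting minimum, unless noted. The computation gives a saddle point 8.2 kcal/mol above the start in electronic energy. The barrier rests on one initial conformer. The guess of 9.0 kcal/mol for the barrier in electronic energy was 0.8 kcal/mol too high. The potential aims to copy ωB97M-V in def2-TZVPD. The same saddle point carries a free energy barrier of 8.4 kcal/mol at 298 K (Grimme's treatment of low modes).

A: Where does the step end?

B: The second minimum sits 10.5 kcal/mol below the first in electronic energy. In free energy at 298 K the end lies at -10.4 kcal/mol against the start. That end minimum faces a barrier of 18.7 kcal/mol in electronic energy for the way back. The guess for the end minus the start in electronic energy, -17.0 kcal/mol, proved 6.5 kcal/mol too low.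

A: What happens around the metal and boron along the way?

B: Pd5-C4 stays at 1.97 Å throughout. Pd5-O2 moves from 2.10 Å in the form it leaves to 2.14 Å at the saddle point. B1-O2 is 1.57 Å in the form it leaves, 1.49 Å at the saddle and 1.40 Å in the form it reaches. The angle C3-Pd5-O2 moves from 68° in the form it leaves to 76° at the transition state and to 90° in the form it reaches. The angle C4-Pd5-O2 reads 168° at the transition state, against 173° in the form it leaves and 176° in the form it reaches.

A: How far does the forming bond travel?

B: Pd5-C3 moves from 2.32 Å in the form it leaves to 2.13 Å at the saddle and to 2.04 Å in the form it reaches. On the forming bond at the transition state the forecaster offered 2.23 Å, which is 0.10 Å too long.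

A: And the breaking bond?

B: C3-B1 moves from 1.65 Å in the form it leaves to 1.99 Å at the saddle point. The guess of 1.83 Å for the breaking bond at the saddle point was 0.16 Å too short.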